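Exam question: how high is the barrier of the step below, and which of the numbers that can be quoted for one saddle point answers that?

The step as drawn is `CCC[C:7]#[N+:6][CH-:5]/[CH:8]=[N:9]/C>>CCC[c:7]1[n:6][cH:5][cH:8][n:9]1C`. On the left, C7 carries a propyl group and is joined by a triple bond to N6, which bears a formal positive charge. N6 is bonded to C5, a carbon with one hydrogen and a formal negative charge. C5 is bonded to C8, which also has one hydrogen, and C8 is joined by a double bond to N9, which carries a methyl group. C7 and N9 are the two ends of this chain, and the new bond C7-N9 closes a ring. The product holds a five-membered ring. In the same step C8-N9 drops to a single bond and C5-C8 gains double-bond character, while C7-N6, drawn triple on the left, becomes a ring bond.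

The step drawn here, read from left to right, is a ring closure of a C-imidoyl nitrile ylide to an imidazole.

How high is the saddle point between the two ends of this path? What becomes of that height as one kind of energy replaces another? Where does the step lead?

Every height needs a convention: unless the sentence names something else, read every energy as electronic energy at ωB97M-V/def2-TZVP on geometries from B3LYP-D3(BJ)/def2-SVP in the gas phase and every barrier as measured from the reactant at its lowest located minimum.

The answer starts from the bare electronic energy, and the calculation finds a 2.0 kcal/mol barrier at ωB97M-V/def2-TZVP//B3LYP-D3(BJ)/def2-SVP in the gas phase, in electronic energy, above the reactant at its lowest located minimum. The zero-point energy is the next term, and with it the step has a 1.6 kcal/mol barrier at ωB97M-V/def2-TZVP//B3LYP-D3(BJ)/def2-SVP in the gas phase, in electronic energy with zero-point energy, above the reactant at its lowest located minimum. At B3LYP-D3(BJ)/def2-SVP in the gas phase, electronic energy with zero-point energy in place of electronic energy moves the barrier, counted from the reactant at its lowest located minimum, by 0.4 kcal/mol: the two values count as about the same. Enthalpy comes next on the way, and the saddle point then stands at a 1.2 kcal/mol barrier at ωB97M-V/def2-TZVP//B3LYP-D3(BJ)/def2-SVP in the gas phase, in enthalpy, above the reactant at its lowest located minimum. At B3LYP-D3(BJ)/def2-SVP in the gas phase, enthalpy in place of electronic energy moves the barrier, counted from the reactant at its lowest located minimum, by 0.8 kcal/mol: the two values count as about the same.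

The move to free energy needs one definition. The free energy of activation is the difference in Gibbs free energy between the saddle point and the reactant, the quantity that enters the rate constant in transition-state theory. In these terms the step has a 2.1 kcal/mol barrier at ωB97M-V/def2-TZVP//B3LYP-D3(BJ)/def2-SVP in the gas phase, in free energy (harmonic, 1 atm), above the reactant at its lowest located minimum. A separate treatment of the low modes yields a 2.0 kcal/mol barrier at ωB97M-V/def2-TZVP//B3LYP-D3(BJ)/def2-SVP in the gas phase, in free energy (low modes after Grimme, 1 atm), above the reactant at its lowest located minimum. The standard state is the last item on the way, and a change of it gives a 2.1 kcal/mol barrier at ωB97M-V/def2-TZVP//B3LYP-D3(BJ)/def2-SVP in the gas phase, in free energy (harmonic, 1 M), above the reactant at its lowest located minimum and a 2.0 kcal/mol barrier at ωB97M-V/def2-TZVP//B3LYP-D3(BJ)/def2-SVP in the gas phase, in free energy (low modes after Grimme, 1 M), above the reactant at its lowest located minimum.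

The path ends at the product.

The step has a reaction energy of -65.3 kcal/mol at ωB97M-V/def2-TZVP//B3LYP-D3(BJ)/def2-SVP in the gas phase, in electronic energy, between the minima at the two ends of the path.

The geometry calculation has a reaction energy of -56.8 kcal/mol at B3LYP-D3(BJ)/def2-SVP in the gas phase, in electronic energy, between the minima at the two ends of the path.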